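Question: for the step `C=[CH:5][O:2][CH:3](C)[O:9]C>>C[CH:3]=[O:2].C=[CH:5][O:9]C`, what did a blind forecast say about the barrier, the lengths of the changing bonds and the position of the transition state, and what does the calculation give?

The forecaster could see the drawn structures, the list of bonds that change, and the method and medium of the calculation. It could see no energy, no length, no bond order and no charge. The structures themselves say the following. The reactant `C=[CH:5][O:2][CH:3](C)[O:9]C` has a carbon, C3, that bears a methyl group and two oxygens, O2 and O9. O2 carries the vinyl group through C5, and O9 carries a methyl group. The products are `C[CH:3]=[O:2]` and `C=[CH:5][O:9]C`. Between reactant and products, C5-O9 forms, C5-O2 breaks and C3-O9 breaks, while C3-O2 rises to a double bond. The four reacting atoms C5, O2, C3 and O9 make up a ring of four atoms at the transition state.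

The forecaster pictured C5 as bridging both oxygens inside this small ring. It reasoned that such a shift of a carbon between two heteroatoms would be electronically awkward, since the orbital overlap in the ring should be poor. The forecaster thought that the vinyl group could do little for the barrier. It expected some help from polarisation: C3 should take on cationic character supported by O2 and the methyl group, and O9 should build up negative charge to hand on to C5. The forecaster concluded that this ionic character would temper the barrier, but that the barrier should remain large. For the position, the forecaster assumed that the energies of the two sides would be close, so it expected a balanced transition state. It therefore guessed stretched, partial bonds for both C3-O9 and C5-O9.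

The RGD1 data set reports no path followed from this saddle point at a DFT level; it assigned the saddle point to this reaction with a trained classifier. The saddle point and the energies are the set's: electronic energies at B3LYP-D3/TZVP in the gas phase, each side as the set optimised it, each molecule on its own. Ours, at B3LYP-D3(BJ)/def2-SVP on the set's geometries, are the bond orders (Wiberg, IAO basis) and the IAO charges.

The geometry comes before the energies. The ring at the saddle point shows 1.69 Å for C5-O9 and 1.85 Å for C5-O2 and 1.57 Å for C3-O9 at the transition state. The bond orders go with these lengths: the calculation gives C5-O9 with a bond order of 0.59, C5-O2 with a bond order of 0.45 and C3-O9 with a bond order of 0.69. The fourth side of the ring appears as C3-O2 with a bond order of 1.18. On how far each bond has come: C5-O9 has made 54% of its change in bond order, and C5-O2 has made 58% of its change in bond order. For the bond at the acetal carbon, C3-O9 has made 27% of its change in bond order. On the two breaking bonds: at the transition state, C5-O2 is further along than C3-O9. Over all three, the three forming and breaking bonds have made 46% of their change in bond order on average at the transition state. The charges on the two carbons of the ring are a charge of 0.13 e on C5 and a charge of 0.31 e on C3. The oxygens carry a charge of -0.54 e on O2 and a charge of -0.26 e on O9.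

Now the energies. The calculation gives a barrier of 67.7 kcal/mol above the reactant. Between the two sides it gives a reaction energy that comes to 7.8 kcal/mol. At this level, the calculation puts the separate products further above the reactant than the forecaster's guess of close energies suggested. For the back reaction it gives a 59.9 kcal/mol reverse barrier above the separate products.

The verdicts, item by item. On the barrier: the blind forecast of 48.0 kcal/mol for the barrier lies 19.7 kcal/mol under the calculated value. On the forming bond: the blind forecast of 2.05 Å for C5-O9 at the transition state is 0.36 Å longer than the calculated value. On the bond from the acetal carbon to the methoxy oxygen: the forecast of 1.95 Å for C3-O9 is 0.38 Å longer than the calculated value. On the position of the transition state: the blind forecast that the transition state would be central holds: this is a central transition state.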